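Where do I begin when two reactions are set side by side?

Take the first reaction as drawn, `[H]/[N:10]=[NH+:6]\[C-:3](N)O.[CH4:4]>>N[C:3](O)([NH:6][NH2:10])[CH3:4]`, and go through its named atoms one at a time. C3 is a carbon with a formal negative charge, and it bears an amino group and a hydroxyl group besides its link to N6. N6 is a nitrogen with a formal positive charge and one hydrogen of its own, joined to C3 and, by a double bond, to N10. N10 is the end of that chain, a nitrogen with one hydrogen drawn on it. C4 is the carbon of methane, and H4 is one of its four hydrogens.

Now look at the right of the arrow. C3 carries four groups there: the amino group, the hydroxyl group, a methyl group built on C4, and the nitrogen chain through N6. N10 closes that chain with two hydrogens, one of them H4, and the two nitrogens are drawn with a single bond between them. The formal charges on C3 and N6 are gone from the drawing.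

Next, name what changes. C3-C4 forms. N10-H4 forms. C4-H4 breaks. Methane is thus split across the chain: C4 goes to C3, H4 goes to N10, and N6 lies between those two atoms.

Read the second reaction the same way, `[H]/[C-:13]=[O+:12]\[H].C=[C:2](O)[O:8]CC>>C=[C:2](O)[CH:13]([O:8]CC)[OH:12]`. C13 is a carbon with a formal negative charge and one hydrogen, joined by a double bond to O12. O12 is an oxygen with a formal positive charge and one hydrogen. C2 is a carbon of a carbon-carbon double bond with a methylene end, and it also bears a hydroxyl group and O8. O8 is the oxygen that links C2 to an ethyl group.

On the right of this arrow, C13 stands between C2 and O8, keeps its hydrogen and still holds O12, which is now a hydroxyl oxygen. The methylene end and the hydroxyl group remain on C2, and the ethyl group remains on O8. The formal charges on C13 and O12 are gone.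

Again, name what changes. C13-C2 forms. C13-O8 forms. C2-O8 breaks. C13-O12 drops to a single bond, which the drawing shows directly. The ethoxy group has moved from C2 to C13, and C13 now occupies the place between the two atoms that were joined at the start.

Now hold the two drawings next to each other. In each one, a carbon with a formal negative charge stands beside an atom with a formal positive charge, and that carbon ends with four groups and a new carbon-carbon bond. In each, two bonds form and one breaks. In each, the bond that breaks lies in the reactant drawn without formal charges, and the product shows no formal charge at all. The two part at the ends of the broken bond. In the first reaction those ends land on different atoms, with a nitrogen between them. In the second reaction both ends land on the same carbon.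

Read along the changing bonds of each drawing and look at the atoms at their ends: one or more of the bonds that form or break in the first reaction end at a hydrogen atom, in the second reaction none does; both start from two molecules and end as one; the two are paired because their electronic barriers lie within 5.0 kcal/mol, their heavy atoms within three, they share no molecule and are not of one class.

Methane bears no group beyond its hydrogens, whereas the uncharged reactant of the second reaction bears a carbon-carbon double bond, a hydroxyl group and an ethoxy group. The charged chain of the first reaction runs through a carbon and two nitrogens, with an amino group and a hydroxyl group on the carbon. Its counterpart in the second reaction is a carbon and an oxygen with one hydrogen on each. The heavy atoms at the changing bonds are carbon and nitrogen in the first reaction, and carbon and oxygen in the second.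

The level is ωB97M-V/def2-TZVP on geometries from B3LYP-D3(BJ)/def2-SVP in the gas phase throughout; each barrier is counted from the separated molecules. Temperature 298.15 K; zero-point and thermal terms from a frequency calculation at B3LYP-D3(BJ)/def2-SVP.

The first reaction's barrier in kcal/mol: electronic energy 28.4; with zero-point energy 27.5; enthalpy 26.5; free energy (harmonic, 1 atm) 36.2; free energy (low modes after Grimme, 1 M) 34.7.

The barrier of the second reaction, kind by kind, in kcal/mol: 24.1 (electronic energy), 25.2 (with zero-point energy), 24.3 (enthalpy), 36.6 (free energy, harmonic, 1 atm), 35.1 (free energy, low modes after Grimme, 1 M).

Moving the standard state from 1 atm to 1 M lowers both free-energy barriers by 1.9 kcal/mol at 298.15 K (RT ln 24.46): in each reaction two molecules become one saddle point. The low modes' treatment after Grimme moves the first reaction's barrier by about +0.4 and the second's by about +0.3 kcal/mol in the last step, apart from the standard state.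

The first reaction's barrier is the higher by 4.3 kcal/mol in electronic energy; in free energy (low modes after Grimme, 1 M) no more than 1.0 kcal/mol lies between the two. Zero-point energy gives -2.0, the step to enthalpy -0.1, the step to free energy -2.6 and the last step 0.0 kcal/mol to the first reaction's barrier less the second's: in sum -4.7 kcal/mol, from +4.3 kcal/mol in electronic energy to -0.4 kcal/mol in free energy (low modes after Grimme, 1 M); a plus raises the first reaction's barrier against the second's. The largest of the four parts is that of the step to free energy; that step leads in 42 of every 100 pairs of this kind (a hydrogen at the changing bonds in one reaction alone; both from two molecules to one) chosen as this one is, computed alike, in which one step leads at all. Going from enthalpy to free energy (harmonic, 1 atm) moves the second reaction's barrier by +12.3 and the first reaction's by +9.7 kcal/mol: the second reaction's step is the higher by 2.6 kcal/mol. The first reaction: translation +10.1, rotation +2.6, vibrations -3.0 kcal/mol: together the step of +9.7 kcal/mol from enthalpy to free energy (harmonic, 1 atm). Of the second reaction's step of +12.3 kcal/mol from enthalpy to free energy (harmonic, 1 atm), translation gives +10.5, rotation +4.7, the vibrations -2.9 kcal/mol. The gap between the two steps comes from the motion of whole molecules (translation and rotation): 2.5 kcal/mol; in the vibrations the two steps differ by no more than 0.5 kcal/mol; in 82 of 100 pairs of this kind in which this step leads the larger of the two differences comes from the motion of whole molecules. The zero-point step is the lower where a hydrogen is among the atoms whose bonds form or break, as in 67 of 100 pairs of this kind; here every pair of the kind is counted, whichever step leads, and only the two zero-point steps are compared.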